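Which bonds have to be made and which broken in `C[C:7](=[O:6])[CH:5]=[C:4]=[O:9].CS[C:10]#[CH:2]>>CS[c:10]1[o:6][c:7](C)[cH:5][c:4](=[O:9])[cH:2]1`? O6-C10 forms and C4-C2 forms. These are the two new bonds, and no bond breaks outright: every other change is a change of bond order between atoms that stay joined.

The step drawn here, read from left to right, is a [4+2] cycloaddition of an alpha-oxoketene with an alkyne to a 4H-pyran-4-one.

What does each molecule bring? The alpha-oxoketene `C[C:7](=[O:6])[CH:5]=[C:4]=[O:9]` is a chain of four carbons with two oxygens. O6 is the carbonyl oxygen on C7, C5 links C7 to C4, and C4 is the ketene carbon, doubly bonded to C5 and to O9. The alkyne `[CH:2]#[C:10]SC` has a triple bond between C10 and C2.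

Which atom goes to which? O6, at one end of the oxoketene's reacting stretch, goes to C10. C4, at the other end, goes to C2. The stretch O6, C7, C5, C4 and the pair C10, C2 then close on each other.

What becomes of the bonds in between? O6-C7 drops to a single bond. C7-C5 rises to a double bond. C5-C4 drops to a single bond. C10-C2 goes from a triple bond to a double bond. O9 stays on C4, drawn as a carbonyl oxygen in the reactant and in the product.

What sits on the reacting atoms? C10 bears a sulfur atom, and that sulfur carries a methyl group. C2 bears one hydrogen. C7, next to O6, bears a methyl group. C5, next to C4, bears one hydrogen. O9 is the one substituent on C4.

What does the product look like? The molecule `CS[c:10]1[cH:2][c:4](=[O:9])[cH:5][c:7](C)[o:6]1` has a ring of six atoms, five carbons and one oxygen. O6 is that ring oxygen, flanked by C10 with its sulfur group and by C7 with its methyl group. C4 stands opposite O6 and carries O9. C2 and C5 flank C4, each with its hydrogen.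

Energies are electronic, at B3LYP-D3(BJ)/def2-SVP in the gas phase, counted from the complex of the two partners; how far a bond has come means the share made of its change in Wiberg bond order between the path's two ends. This step's barrier is 11.9 kcal/mol and its reaction energy -57.1 kcal/mol. The saddle point in numbers: O6-C10 2.79 Å (bond order 0.01) and C4-C2 2.01 Å (bond order 0.36).

The 102 steps of its class, computed alike, have a median of 24% for how far the two forming bonds have come at the saddle point, and eight of ten lie between 15% and 27%; here it is 17% on the mean: this step lies inside that span. Halved at the median of their reaction energies, -58.8 kcal/mol, these steps show a median of 21% at the saddle points of the more downhill half and of 26% in the other half: in this class the bonds have come less far at the saddle points of the more downhill steps; this step is of the less downhill half. Three classes, computed alike and ordered by their median reaction energies, each with that median and, behind it, the median of how far the bonds have come at its saddle points: this step's own class, 102 steps: -58.8 kcal/mol, 24%; 245 steps of the kind a [2+2] cycloaddition of two ketenes to a 4-alkylidene beta-lactone (the diketene type): -30.7 kcal/mol, 33%; 45 steps of the kind a 1,3-silyl shift of an allylsilane: +4.2 kcal/mol, 52%. Over the steps of this step's class the bond in O6-C10's place is the further along at the saddle point in 0 of every 100, the one in C4-C2's place in 81; in 19 the two are level or no call can be made; in this step C4-C2 is the further along. On a next step of this step's class allow for 9 points to either side of the class's median: eight of ten or more of its steps lie within that; less far the more downhill that next step is.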